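Take the reaction `O=C1CC[N+:3](=[CH2:5])[N-:4]1.C1CC([CH:8]=[CH2:7])C1>>O=C1CC[N:3]2[CH2:5][CH2:7][C@H:8](C3CCC3)[N:4]12`: which bonds have to be made, and which broken? The step drawn here, read from left to right, is a 1,3-dipolar cycloaddition of an azomethine imine to an alkene. You need two new bonds, C5-C7 and N4-C8, and none breaks outright. C5-N3 drops to a single bond, and C7-C8 drops to a single bond. Where do these atoms sit? In `[CH2:5]=[N+:3]1CCC(=O)[N-:4]1` you have a five-membered ring of a carbonyl carbon, two methylene carbons, N3 and N4. N3 bears the positive formal charge and a double bond to the methylene carbon C5, which stands outside the ring. N4 bears the negative formal charge and is bonded to N3 and to the carbonyl carbon. And the partner? `[CH2:7]=[CH:8]C1CCC1` is a cyclobutane with a vinyl group: C7 is the terminal methylene end of the double bond, and C8 is its inner carbon, with one hydrogen and the cyclobutyl group. What is new in `O=C1CC[N:3]2[CH2:5][CH2:7][C@H:8](C3CCC3)[N:4]12`? You now find a second five-membered ring, made of N3, C5, C7, C8 and N4, which shares both nitrogens with the first ring. The formal charges are gone, and C8 is a stereocentre bearing N4, C7, hydrogen and the cyclobutyl group. Gas phase, electronic energies, barriers from the separated molecules; the geometries come from B3LYP-D3(BJ)/def2-SVP. The barrier of this step: 13.5 kcal/mol at B3LYP/def2-SVP; 3.0 kcal/mol at B3LYP-D3(BJ)/def2-SVP; the move, -10.5 kcal/mol. The median move among 339 steps of its class computed alike is -9.6 kcal/mol; the middle eight tenths reach from -10.8 kcal/mol to -8.3 kcal/mol: this step lies inside that span. Take what B3LYP/def2-SVP gives for the barrier of a next step computed alike, add the class's median, and the result estimates the B3LYP-D3(BJ)/def2-SVP barrier within an allowance of 1.3 kcal/mol: for eight of ten or more of the counted steps the allowance was enough. If nothing is added, this step's barrier at B3LYP/def2-SVP is 10.5 kcal/mol off the one at B3LYP-D3(BJ)/def2-SVP; the sum with the median, 3.9 kcal/mol, is 0.9 kcal/mol off, within the allowance. This step is one of the 339 steps counted.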